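`CC(=O)[C:4]#[N+:5][O-:9].COC[C:6](C)=[S:7]`

Start with the ring of five atoms in which the bonds change, C4, N5, O9, C6 and S7, and read them off the reaction as drawn: `CC(=O)[C:4]#[N+:5][O-:9].COC[C:6](C)=[S:7]>>COC[C@:6]1(C)[O:9][N:5]=[C:4](C(C)=O)[S:7]1`. As drawn, from left to right, this step is a 1,3-dipolar cycloaddition of a nitrile oxide to a thiocarbonyl group. What do you have on the left? The nitrile oxide, `CC(=O)[C:4]#[N+:5][O-:9]`, is a linear-drawn run of three atoms: C4 is triple-bonded to N5, N5 bears a formal positive charge, and O9 on N5 bears a formal negative charge. An acetyl group sits on C4. The thiocarbonyl partner, `COC[C:6](C)=[S:7]`, has C6 double-bonded to S7, and a methyl group and a methoxymethyl group sit on C6. And on the right? You find a single molecule, `COC[C@:6]1(C)[O:9][N:5]=[C:4](C(C)=O)[S:7]1`, in which those five atoms are closed into a ring and the formal charges are gone. Which bonds are new? Two bonds form: C4-S7 joins the carbon end of the nitrile oxide to the sulfur, and O9-C6 joins its oxygen end to the thiocarbonyl carbon. What has happened to the multiple bonds? C4-N5 drops to a double bond, and S7-C6 drops to a single bond. C6 is a stereocentre in the product, drawn with one configuration. The level is B3LYP-D3(BJ)/def2-SVP in the gas phase, for geometries and harmonic frequencies too; each reaction energy is the difference between the separate, relaxed molecules of the two sides: what the product side has, less what the reactant side has; throughout this class two molecules become one. The correction of this step is +3.0 kcal/mol: its reaction energy is -44.6 kcal/mol in electronic energy and -41.6 kcal/mol with zero-point energy. Zero-point energy is what vibrations hold even at absolute zero; where two molecules join, part of their translation and rotation turns into new vibrations, which add to the product side's zero-point energy. For the 22,029 computed steps of whatever class in which two molecules become one, the largest with 28 non-hydrogen atoms, +4.5 kcal/mol is the median correction, and from +3.4 kcal/mol to +5.6 kcal/mol lie four in five; for a step whose class is not counted, that gives: electronic reaction energy plus 4.5 kcal/mol, margin 1.1 kcal/mol. That count is mostly of cycloadditions, though, and a whole class of any kind can lie outside its margin. The 71 steps counted for this class have their median correction at +3.1 kcal/mol, and four in five of the corrections lie between +2.5 kcal/mol and +4.1 kcal/mol; this step's own correction lies inside that range. The reaction energy with zero-point energy of a further step of this class is estimated by its electronic reaction energy plus 3.1 kcal/mol, the margin being 1.0 kcal/mol, that range's farthest reach from its median; both margins are on the correction between the two kinds of energy, neither on the level's own error. The coarser rule, worked on this step, gives -40.1 kcal/mol where the calculation has -41.6 kcal/mol: 1.5 kcal/mol apart, outside the coarser rule's margin of 1.1 kcal/mol. By the class's median, -44.6 kcal/mol plus 3.1 kcal/mol, the estimate for this step is -41.5 kcal/mol: a gap of 0.1 kcal/mol to the computed -41.6 kcal/mol, inside the class's margin of 1.0 kcal/mol; the nearer estimate is the class's.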